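`C[CH2:2]C.N[N:5](O)[CH:3]=O>>C[CH:2](C)[CH:3]=O.N[NH:5]O`

Two bonds form, C2-C3 and H2-N5, and two break, C2-H2 and N5-C3. As drawn, a three-carbon alkane meets a formyl group that sits on a nitrogen bearing an amino and a hydroxy group. The central carbon of the alkane takes over the formyl group, and its hydrogen ends on that nitrogen. The four reacting atoms close a ring of four at the transition state.

To name the two molecules, partner A is `C[CH2:2]C`, which bears C2 and H2, and partner B is `N[N:5](O)[CH:3]=O`, which bears C3 and N5.

As for the places where the atoms are looked at, each end of the path is one complex in which the molecules lie side by side.

Atom by atom, the IAO charge, at B3LYP-D3(BJ)/def2-SVP, in e at the reactant end of the path, then at the transition state, then at the product end: C2 -0.21, -0.29, -0.13; H2 0.11, 0.29, 0.26; N5 0.09, 0.04, -0.14; C3 0.28, 0.26, 0.29.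

H2 is the hydrogen drawn on the central carbon of the alkane, between two methyl groups. In the calculation the largest shift toward positive charge among the named atoms on the way to the transition state is H2's: 0.18 e.

H2 and C2 both belong to the alkane. In the optimised structure partner A as a whole bears a net charge of +0.11 e at the transition state: it has given up that much negative charge to the other partner.

Once more in the order reactant end of the path, transition state, product end, the bonds that change have these Wiberg orders (IAO basis, at B3LYP-D3(BJ)/def2-SVP): C2-C3 0.00, 0.41, 0.98; H2-N5 0.00, 0.45, 0.90; C2-H2 0.94, 0.29, 0.00; N5-C3 1.23, 0.76, 0.04.

C2-H2 is the bond between the central carbon and its hydrogen; N5-C3 ties the formyl carbon to the substituted nitrogen. For these bonds at the transition state C2-H2, which breaks, has gone through 69% of its change in bond order, the most among the bonds that form or break, and N5-C3, which breaks, through 39%, the least.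

The alkane holds C2-H2 and the formyl compound holds N5-C3, and to reach its shape at the transition state partner A needs 44.0 kcal/mol of electronic energy and partner B 24.4 kcal/mol at B3LYP-D3(BJ)/def2-SVP in the gas phase: the larger part of the distortion is partner A's. Beside that stands an electronic interaction energy of -1.0 kcal/mol between the two distorted partners at the transition state at B3LYP-D3(BJ)/def2-SVP in the gas phase.

Reactant end of the path, transition state, product end: in that order, the sum of the Wiberg orders of the changing bonds that end at one atom: H2 (H2-N5 and C2-H2): 0.94, 0.74, 0.90, the transition state's the lowest of the three.

For the exchange at C2, C3, N5 and H2 the calculation finds a barrier in electronic energy above the separated molecules at ωB97M-V/def2-TZVP//B3LYP-D3(BJ)/def2-SVP in the gas phase that comes to 71.2 kcal/mol.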